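Look at the two molecules as drawn before you think about any energy. In `C[C:9]#[N+:2][O-:6]` a methyl group sits on C9, and the chain runs from C9 through the positively charged N2 to the negatively charged O6. In `O=C/[CH:5]=[CH:3]/c1ccco1` the formyl group sits on C5 and the furan ring sits on C3. Which bonds must form? C9-C5 forms and O6-C3 forms, and the product `C[C:9]1=[N:2][O:6][C@H:3](c2ccco2)[C@H:5]1C=O` holds a ring in which the formyl-bearing carbon stands next to C9 and the furyl-bearing carbon next to O6. At the saddle point the reacting atoms form a ring of five atoms, with the formyl group s-trans to the reacting double bond beside it.

What would you say about the energies from the structures alone? The forecaster reasoned that the formyl group and the furan ring would make this alkene readier to react than a plain one. It reasoned that two substituents across the double bond should add some cost at the transition state. For the reaction energy the forecaster argued that turning pi bonds into two sigma bonds should release energy, and that the lost conjugation between furan, alkene and aldehyde should trim that release.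

Now you need a convention: unless something else is named, an energy here is an electronic energy at ωB97M-V/def2-TZVP on geometries from B3LYP-D3(BJ)/def2-SVP in the gas phase, and a barrier is counted from the separated molecules. The saddle point then stands at a barrier in electronic energy above the separated molecules at ωB97M-V/def2-TZVP//B3LYP-D3(BJ)/def2-SVP in the gas phase that comes to 10.5 kcal/mol. The blind forecast of 14.5 kcal/mol for the barrier in electronic energy above the separated molecules at ωB97M-V/def2-TZVP//B3LYP-D3(BJ)/def2-SVP in the gas phase was 4.0 kcal/mol too high. On the product side you find a reaction energy of -39.6 kcal/mol in electronic energy between the separate, relaxed molecules of the two sides at ωB97M-V/def2-TZVP//B3LYP-D3(BJ)/def2-SVP in the gas phase. As for that value, the blind forecast of -44.0 kcal/mol for the reaction energy in electronic energy between the separate, relaxed molecules of the two sides at ωB97M-V/def2-TZVP//B3LYP-D3(BJ)/def2-SVP in the gas phase was 4.4 kcal/mol too low.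

Is that number the barrier? It is one of several. Start with the vibrations: going from electronic energy to electronic energy with zero-point energy at B3LYP-D3(BJ)/def2-SVP in the gas phase moves the barrier, counted from the separated molecules, by 0.8 kcal/mol, which counts as about the same. Next, going from electronic energy to enthalpy at B3LYP-D3(BJ)/def2-SVP in the gas phase moves the barrier, counted from the separated molecules, by 0.2 kcal/mol, which counts as about the same. The free energy is another matter, and here the calculation has a barrier in free energy (harmonic, 1 atm) above the separated molecules at ωB97M-V/def2-TZVP//B3LYP-D3(BJ)/def2-SVP in the gas phase that comes to 23.2 kcal/mol.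

What is the treatment of low modes after Grimme? Each vibration's entropy is placed between that of a harmonic oscillator and that of a free rotor, the closer to the rotor the softer the vibration, while zero-point energy and enthalpy stay harmonic. With it you get a barrier in free energy (low modes after Grimme, 1 atm) above the separated molecules at ωB97M-V/def2-TZVP//B3LYP-D3(BJ)/def2-SVP in the gas phase that comes to 23.8 kcal/mol. Change the standard state as well and you read a barrier in free energy (low modes after Grimme, 1 M) above the separated molecules at ωB97M-V/def2-TZVP//B3LYP-D3(BJ)/def2-SVP in the gas phase that comes to 21.9 kcal/mol.

Now keep the geometries and change the level: on the geometries optimised at B3LYP-D3(BJ)/def2-SVP, the saddle point's and those of the minima on both sides, the barrier in electronic energy above the separated molecules in the gas phase comes to 6.3 kcal/mol at B3LYP-D3(BJ)/def2-SVP, 8.6 kcal/mol at PBE0-D3(BJ)/def2-TZVP, 9.8 kcal/mol at ωB97X-D/def2-SVP, 13.1 kcal/mol at ωB97X-D/def2-TZVP and 10.5 kcal/mol at ωB97M-V/def2-TZVP. Against the geometry's own level, set against B3LYP-D3(BJ)/def2-SVP, ωB97X-D/def2-TZVP//B3LYP-D3(BJ)/def2-SVP raises the barrier, counted from the separated molecules, by 6.9 kcal/mol, both in electronic energy in the gas phase.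

The medium remains. For toluene, going from the gas phase to the SMD (solvation model based on density) continuum model of toluene at B3LYP-D3(BJ)/def2-SVP, in electronic energy, raises the barrier, counted from the separated molecules, by 2.9 kcal/mol. For acetonitrile, going from the gas phase to the SMD (solvation model based on density) continuum model of acetonitrile at B3LYP-D3(BJ)/def2-SVP, in electronic energy, raises the barrier, counted from the separated molecules, by 3.6 kcal/mol.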